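How high is the barrier for this ring to lose dinitrogen, and how much does that number depend on the way it is calculated?

Let us read the groups around the reacting atoms off the reaction as drawn: `COC(=O)O[C:5]1=[C:7](C(F)(F)F)[CH2:6][N:4]=[N:8][CH2:2]1>>COC(=O)O[C:5]([C:7](C(F)(F)F)=[CH2:6])=[CH2:2].[N:4]#[N:8]`.

As drawn, from left to right, this step is a retro-Diels-Alder loss of dinitrogen from a 3,6-dihydropyridazine to a diene.

The reactant is a six-membered ring of four carbons and two nitrogens. Going round it, C5 is bonded to C7, C7 to C6, C6 to N4, N4 to N8, N8 to C2, and C2 back to C5. The ring holds two double bonds, C5-C7 and N4-N8. C5 bears an oxygen, and that oxygen carries a methoxycarbonyl group, which makes the substituent on C5 a methyl carbonate. C7 bears the trifluoromethyl group. C2 and C6 are methylene carbons, each with two hydrogens, and each stands between a nitrogen and one of the two substituted carbons: C2 links N8 to the carbon with the carbonate, and C6 links N4 to the carbon with the trifluoromethyl group. N4 and N8 carry no substituent and no hydrogen.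

Now the changes. Two bonds break in this step, C6-N4 and C2-N8, and these are the two links between the nitrogens and the carbon frame. N8-N4 rises to the triple bond of dinitrogen. C6-C7 rises to a double bond, C5-C2 rises to a double bond, and C7-C5 drops to a single bond. The ring is gone, and what remains is an open chain of four carbons with a methylene end at C2 and another at C6.

Gas phase, electronic energies, barriers from the reactant at its lowest located minimum; the geometries come from B3LYP-D3(BJ)/def2-SVP.

10.4 kcal/mol at B3LYP/def2-SVP, 10.3 kcal/mol at B3LYP-D3(BJ)/def2-SVP: this step's barrier moves by -0.1 kcal/mol between the two.

Over 326 steps of the class, computed alike, that change has a median of -0.2 kcal/mol; its middle eight tenths run from -0.8 kcal/mol to +0.4 kcal/mol: this step lies inside that span.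

The class's median move, -0.2 kcal/mol, is small: what counts on a next step of this class computed alike is the allowance: the barrier at B3LYP/def2-SVP with the median added came within 0.6 kcal/mol of the barrier at B3LYP-D3(BJ)/def2-SVP in eight of ten or more of these steps.

This step's own sum, 10.2 kcal/mol, misses its barrier at B3LYP-D3(BJ)/def2-SVP by 0.1 kcal/mol: within the allowance.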